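Let us start at the frontier orbitals of the two molecules on the board: `O=C(C(F)(F)F)/[CH:6]=[S+:5]/[O-:2].FC[C:7]#[CH:9]>>O=C(C(F)(F)F)[C@@H:6]1[S:5][O:2][C:7](CF)=[CH:9]1`. Partner A is `O=C(/[CH:6]=[S+:5]/[O-:2])C(F)(F)F`, which bears O2, S5 and C6, and partner B is `[CH:9]#[C:7]CF`, which bears C7 and C9. As drawn, from left to right, this step is a 1,3-dipolar cycloaddition of a sulfine (a thiocarbonyl oxide) to an alkyne. This sulfine has two forms, and this step starts from the one with the larger group on carbon across from the oxygen; its barrier and reaction energy count from that form alone.

For partner A, the calculation places the HOMO of partner A at -8.2 eV at B3LYP-D3(BJ)/def2-SVP and the LUMO of partner A at -4.1 eV at B3LYP-D3(BJ)/def2-SVP. Partner B has the HOMO of partner B at -7.8 eV at B3LYP-D3(BJ)/def2-SVP and the LUMO of partner B at 0.1 eV at B3LYP-D3(BJ)/def2-SVP. Which occupied orbital lies closer to which empty one? The gap from the HOMO of partner A to the LUMO of partner B at B3LYP-D3(BJ)/def2-SVP, 8.3 eV, is larger than the gap from the HOMO of partner B to the LUMO of partner A at B3LYP-D3(BJ)/def2-SVP, 3.7 eV.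

Now we read the drawing. C6 carries a hydrogen and a carbonyl group, and that carbonyl carbon bears a trifluoromethyl group. C6 is double-bonded to S5, and S5 carries O2. In partner B, C7 bears the fluoromethyl group and C9 is the terminal carbon. Two bonds form: C6-C9 and O2-C7. The product closes a ring through S5, O2, C7, C9 and C6. C6-S5 drops to a single bond. C9-C7 is drawn triple in partner B and double in the product.

How long are the two new contacts at the saddle point? The optimised structure has 2.16 Å for C6-C9 and 2.17 Å for O2-C7 at the transition state, and the reacting atoms form a ring of five atoms there. Charges are IAO charges and bond orders are Wiberg bond orders in the IAO basis, at B3LYP-D3(BJ)/def2-SVP. How far has each new bond come? We find a C6-C9 bond order of 0.37 at the transition state and an O2-C7 bond order of 0.29. C6-C9 has made 36% of its change in bond order, and O2-C7 has made 26% of its change in bond order. And the bonds that are giving up order? Here we have a C6-S5 bond order of 1.27 and a C9-C7 bond order of 2.45. Where on the path are we? On average the two forming bonds stand at 31% of their change in bond order, and the saddle point is early.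

Which partner gives electrons? In the calculation, partner B has given up 0.09 e of charge at the transition state, and partner A has taken up 0.09 e of charge at the transition state.

Now to energies: energies are given in enthalpy at ωB97M-V/def2-TZVP//B3LYP-D3(BJ)/def2-SVP in the gas phase and a barrier is counted from the complex of the two partners, unless something else is named. What does it cost to bend each partner into shape? The electronic distortion energy of partner A at B3LYP-D3(BJ)/def2-SVP in the gas phase, 12.7 kcal/mol, is larger than that of partner B, 9.1 kcal/mol. How high is the climb? The calculation gives a 23.2 kcal/mol barrier at ωB97M-V/def2-TZVP//B3LYP-D3(BJ)/def2-SVP in the gas phase, in enthalpy, above the complex of the two partners. And where does the step end? The computed path closes with a reaction energy of -47.7 kcal/mol at ωB97M-V/def2-TZVP//B3LYP-D3(BJ)/def2-SVP in the gas phase, in enthalpy, between the minima at the two ends of the path.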